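`Fc1c(F)c(F)c([N:1]=[N+:9]=[N-:5])c(F)c1F.CO[CH:3]=[CH2:2]`

What does exchanging a 4-nitrophenyl group for a pentafluorophenyl group on N1 do to the addition of an aryl azide across the carbon-carbon double bond of methyl vinyl ether? The pentafluorophenyl reaction is drawn as `Fc1c(F)c(F)c([N:1]=[N+:9]=[N-:5])c(F)c1F.CO[CH:3]=[CH2:2]>>CO[C@@H:3]1[N:5]=[N:9][N:1](c2c(F)c(F)c(F)c(F)c2F)[CH2:2]1`, and its 4-nitrophenyl counterpart starts from the azide `[N-:5]=[N+:9]=[N:1]c1ccc([N+](=O)[O-])cc1` and the same ether `[CH2:2]=[CH:3]OC`. In each reaction two bonds form: N1-C2 joins the substituted nitrogen to the methylene end of the alkene, and N5-C3 joins the terminal nitrogen to the carbon that bears the methoxy group. A ring of five atoms closes, made up of N1, N9, N5, C3 and C2. The changed aryl group is bonded directly to N1, an atom that gains a bond, while N5 lies at the other end of the azide chain, with N9 between them. The pentafluorophenyl ring carries fluorine on all five free ring positions; the 4-nitrophenyl ring carries its nitro group opposite N1.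

How high is the barrier in each member? And does the exchange at N1 show up in N1-C2 alone, or in N5-C3 as well? Unless the sentence names something else, read every energy as electronic energy at ωB97M-V/def2-TZVP on geometries from B3LYP-D3(BJ)/def2-SVP in the gas phase and every barrier as measured from the separated molecules. In the calculation, going from the 4-nitrophenyl member to the pentafluorophenyl member lowers the barrier in electronic energy above the separated molecules at ωB97M-V/def2-TZVP//B3LYP-D3(BJ)/def2-SVP in the gas phase by 1.8 kcal/mol, from 23.3 kcal/mol to 21.5 kcal/mol.

Next come the bonds themselves, and for them bond orders are Wiberg bond orders in the IAO basis, at B3LYP-D3(BJ)/def2-SVP. The bond at the substituted nitrogen is the one to inspect, beside its partner at the terminal nitrogen. N1-C2 at the transition state of the 4-nitrophenyl member, 2.13 Å, and N5-C3, 2.16 Å, are about the same. Turning to the other aryl group, N5-C3 at the transition state of the pentafluorophenyl member, 2.16 Å, is longer than N1-C2, 2.12 Å. Set side by side, the two members are about the same in the N1-C2 distance, the N5-C3 distance, the mean share of their change in bond order that the two forming bonds have made and the synchronicity, all at the transition state. Read along the path, the transition state is early in both members.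

How does the step end? Each member closes to its ring product, the pentafluorophenyl one being `CO[C@H]1CN(c2c(F)c(F)c(F)c(F)c2F)N=N1`. Over the whole step, the reaction energy in electronic energy between the separate, relaxed molecules of the two sides at ωB97M-V/def2-TZVP//B3LYP-D3(BJ)/def2-SVP in the gas phase for the 4-nitrophenyl member, -30.2 kcal/mol, is lower than that for the pentafluorophenyl member, -28.4 kcal/mol.

How far does the effect on the barrier hang on the method? The calculation also returns a barrier of 16.3 kcal/mol in electronic energy above the separated molecules at B3LYP-D3(BJ)/def2-SVP in the gas phase for the 4-nitrophenyl member. Beside it stands a barrier of 15.3 kcal/mol in electronic energy above the separated molecules at B3LYP-D3(BJ)/def2-SVP in the gas phase for the pentafluorophenyl member.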